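How high is the barrier of this step, and what does its transition state look like, set beside a forecast made from the drawing alone?

Begin with what the forecaster had. It could see the structures, the bonds that change, the level, the medium and what was asked, and it could see no number from the calculation. Here is the step as drawn: `C=C[N:3]=[N+:2]=[N-:5].CCC[C:9]1=[CH:8]CCC1>>C=C[N:3]1[N:2]=[N:5][C@@H:8]2CCC[C@:9]12CCC`. The step drawn here, read from left to right, is a 1,3-dipolar cycloaddition of an azide to an alkene. Partner A is `C=C[N:3]=[N+:2]=[N-:5]`, which bears N2, N3 and N5, and partner B is `CCC[C:9]1=[CH:8]CCC1`, which bears C8 and C9.

Read the drawing first. N3 carries the vinyl group. C9 carries the propyl chain, C8 bears one hydrogen, and both sit in a ring of five carbon atoms. Two bonds form, N3-C9 and N5-C8, and they close a new ring of five atoms. C9-C8 drops to a single bond, and so does N3-N2. C9 ends as a quaternary centre.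

From there the forecaster went on to lengths. The forecaster expected N3-C9 to be longer than N5-C8 at the transition state because C9 would be quaternary in the product. N5-C8 should stand at a usual distance for such a forming bond. Both forming bonds should remain well beyond their final lengths at the transition state. The forecaster assumed that the geometry would already have pyramidalised substantially. The forecaster concluded that the transition state would be central. For the barrier, the forecaster reasoned that the vinyl group on N3 would give only slight help. It thought of the pair as an unactivated azide and a trisubstituted cyclic alkene, and it expected a barrier to match.

Now for what the calculation finds, one item at a time. Take N3-C9, the bond to the carbon with the propyl chain. The optimised saddle point has an N3-C9 distance of 2.25 Å at the transition state. The forecast of 2.35 Å for N3-C9 proved 0.10 Å too long, which counts as a hit. Turn to N5-C8, the bond to the carbon with one hydrogen. The same structure has an N5-C8 distance of 2.13 Å. The forecast of 2.10 Å for N5-C8 proved 0.03 Å too short, which counts as a hit. For scale, the path closes with an N3-C9 distance of 1.48 Å at the product end of the path and an N5-C8 distance of 1.48 Å.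

How far have the bonds come by the saddle point? Here the bond orders are of Wiberg's kind, in the IAO basis and the charges are IAO charges, at B3LYP-D3(BJ)/def2-SVP. The structure has an N3-C9 bond order of 0.26 at the transition state and an N5-C8 bond order of 0.36. Within the partners it has an N3-N2 bond order of 1.37, a C9-C8 bond order of 1.49 and an N2-N5 bond order of 2.10. N3-C9 has covered 27% of the way to its product bond order, and N5-C8 has covered 36% of the way to its product bond order. The two forming bonds have made 32% of their change in bond order on average. The blind forecast that the transition state would be central does not hold: the saddle point is early. The path has a single stage.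

Which way does charge travel between the two molecules? In the calculation, partner A has taken up 0.13 e of charge at the transition state, and partner B has given up 0.13 e of charge at the transition state. On the orbital side, the gap from the HOMO of partner B to the LUMO of partner A at B3LYP-D3(BJ)/def2-SVP, 5.1 eV, is smaller than the gap from the HOMO of partner A to the LUMO of partner B at B3LYP-D3(BJ)/def2-SVP, 7.3 eV.

That leaves the energy. For this part, here the level is ωB97X-D/def2-TZVP//B3LYP-D3(BJ)/def2-SVP in the gas phase, energies are told in electronic energy and a barrier is measured from the separated molecules, save where something else is named. The step as a whole comes to a -32.8 kcal/mol reaction energy at ωB97X-D/def2-TZVP//B3LYP-D3(BJ)/def2-SVP in the gas phase, in electronic energy, between the separate, relaxed molecules of the two sides. Split by partner, the 21.8 kcal/mol of electronic energy to distort partner A, the 7.6 kcal/mol of electronic energy to distort partner B and the electronic interaction energy of -17.7 kcal/mol between them add up to the barrier of 11.7 kcal/mol in electronic energy above the separated molecules at B3LYP-D3(BJ)/def2-SVP in the gas phase. For the medium, going from the gas phase to the SMD (solvation model based on density) continuum model of acetonitrile at B3LYP-D3(BJ)/def2-SVP, in electronic energy, moves the barrier, counted from the separated molecules, by 0.6 kcal/mol: the two values count as about the same. Now the climb across the functionals. On the geometries optimised at B3LYP-D3(BJ)/def2-SVP, the saddle point's and those of the minima on both sides, the barrier in electronic energy above the separated molecules in the gas phase comes to 11.7 kcal/mol at B3LYP-D3(BJ)/def2-SVP, 17.4 kcal/mol at M06-2X/6-311+G(d,p), 21.3 kcal/mol at M06-2X/def2-TZVP, 18.4 kcal/mol at ωB97M-V/def2-TZVP and 20.4 kcal/mol at ωB97X-D/def2-TZVP. The blind forecast of 23.0 kcal/mol for the barrier in electronic energy above the separated molecules at ωB97X-D/def2-TZVP//B3LYP-D3(BJ)/def2-SVP in the gas phase proved 2.6 kcal/mol too high.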